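`c1(c(C)nc2c(cnn2[c:5]1[O-:4])C(=O)NCc1ccc(F)cc1)Cc1c(cccc1)F.[CH3:3][Br:7]`

I begin with the bonds: O4-C3 has to form and C3-Br7 has to break in `c1(c(C)nc2c(cnn2[c:5]1[O-:4])C(=O)NCc1ccc(F)cc1)Cc1c(cccc1)F.[CH3:3][Br:7]>>c12c(cnn2[c:5]([O:4][CH3:3])c(Cc2ccccc2F)c(C)n1)C(=O)NCc1ccc(cc1)F.[Br-:7]`. In the substrate, O4 is bonded to C5 and carries the negative charge. In the bromomethane, C3 is a methyl carbon bonded to Br7. In the products, O4 is bonded to both C5 and C3, and Br7 stands alone as bromide, with the negative charge. As drawn, the step is an SN2 attack on an alkyl halide by an aryloxide.

One saddle point lies between these two sides. Now I ask: how high is it? In which kind of energy do I quote it? Where does the count begin? I take these questions in turn. For my numbers, counting starts at the isolated molecules, with gas-phase electronic energy, unless noted. The structures and energies rest on OrbMol v2, a neural network potential.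

I take the bare electronic energy. There this step has a barrier that comes to 15.7 kcal/mol above the separate molecules, in electronic energy. The path was followed from a single starting conformer.

Next I go straight to the free energy. The treatment of low modes after Grimme gives each vibration an entropy between that of a harmonic oscillator and that of a free rotor, closer to the rotor the softer the vibration, while zero-point energy and enthalpy stay harmonic. Free energy (298 K and 1 atm, low modes after Grimme) in place of electronic energy raises the barrier counted from the separated molecules by 12.1 kcal/mol. I write it down: the step now has a barrier that comes to 27.8 kcal/mol above the separated molecules, in free energy.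

Now the count itself. The two partners also form a minimum of their own on the reactant side. That gives me a second zero. From the complex of the two partners the electronic barrier is 8.6 kcal/mol higher than from the separated molecules. I note the saddle point as having a barrier that comes to 24.3 kcal/mol above the partners' complex, in electronic energy. In free energy, the same saddle point has a barrier that comes to 25.4 kcal/mol above the complex of the two partners, in free energy. The potential was built to copy ωB97M-V with def2-TZVPD.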